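Note to self on the anchored estimate. What can be said about this barrier before anything is computed for this molecule? Start with the drawings and see how much they give.

The reactant is `C[C@H]1CN1C`, with labels `C[C@@H]1[N:6]([CH3:3])[CH2:9]1`. It is a three-membered ring of one nitrogen and two carbons. N6 carries a methyl group whose carbon is C3, and H3 sits on C3. C9 is the ring methylene carbon next to N6, and H9 sits on C9. The other ring carbon carries a methyl group and a stereocentre, and the drawings leave it alone.

The products are `[CH2-][N+]1=C[C@@H]1C` and `[H][H]`. Reading the labelled reaction `C[C@@H]1[N:6]([CH3:3])[CH2:9]1>>C[C@@H]1[N+:6]([CH2-:3])=[CH:9]1.[H][H]`: C3-H3 breaks, C9-H9 breaks, and H9-H3 forms as the new bond of the dihydrogen that leaves. So the two hydrogens come off two carbons that both hang on N6. In the drawn product N6 has a formal positive charge and a double bond to C9, and C3 is left as a methylene end with a formal negative charge. The ring stays closed in the drawing.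

How high is the climb for throwing out dihydrogen like this? Convention for my energies: unless something else is named, an energy here is an electronic energy at ωB97M-V/def2-TZVP on geometries from B3LYP-D3(BJ)/def2-SVP in the gas phase, and a barrier is counted from the minimum at the reactant end of the path. For this molecule the calculation gives a barrier of 89.1 kcal/mol in electronic energy above the minimum at the reactant end of the path at ωB97M-V/def2-TZVP//B3LYP-D3(BJ)/def2-SVP in the gas phase. The other end of the path lies at a reaction energy of 74.8 kcal/mol in electronic energy between the minima at the two ends of the path at ωB97M-V/def2-TZVP//B3LYP-D3(BJ)/def2-SVP in the gas phase. As for where on the path the top sits, the saddle point is late.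

Now back to the opening question: what was available beforehand, from related reactions alone? What do the members share?

The members of the class share this much: H9-H3 forms, C3-H3 and C9-H9 break, and N6-C3 changes its bond order, from one reactant molecule, in the data set of Grambow, Pattanaik and Green, computed anew at B3LYP-D3(BJ)/def2-SVP. Nothing else is shared by rule. The numbers of the class are counted over 35 of the reactions of this class from the data set of Grambow, Pattanaik and Green that we have computed anew, each with a path of our own that joins its two ends.

The anchor is a median barrier of the class of 89.1 kcal/mol in electronic energy above the minimum at the reactant end of the path. Toward the upper end of the spread stands a 90th-percentile barrier of the class of 92.9 kcal/mol. How does the card do for this reaction when this reaction is kept out of the count? Here the class card's estimate of 89.0 kcal/mol for the barrier in electronic energy above the minimum at the reactant end of the path at ωB97M-V/def2-TZVP//B3LYP-D3(BJ)/def2-SVP in the gas phase, made without this reaction, came out 0.1 kcal/mol too low. How good is such a median-based number across the counted set? The count yields a mean absolute error of 5.1 kcal/mol for the card's own estimate of the barrier in electronic energy (the median of the other members), each member left out in turn. Keep both numbers side by side in these notes and leave it there.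

Lengths next. What do the saddle points of the counted set look like? They show a median H9-H3 length of 0.90 Å at the transition states of the class, a median C3-H3 length of 1.89 Å and a 90th-percentile C9-H9 length of 1.84 Å. For the spread of the methyl-side bond there is also a 10th-percentile C3-H3 length of 1.73 Å.

This reaction's own optimised saddle point has lengths of 0.91 Å for H9-H3 and 1.88 Å for C3-H3 and 1.70 Å for C9-H9 at the transition state. Bond by bond against the card: the class card's estimate of 0.90 Å for H9-H3 at the transition state, made without this reaction, came out 0.01 Å too short. For the bond on the methyl carbon, the class card's estimate of 1.89 Å for C3-H3 at the transition state, made without this reaction, came out 0.01 Å too long. For the bond on the ring carbon, the class card's estimate of 1.72 Å for C9-H9 at the transition state, made without this reaction, came out 0.02 Å too long.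

Which of the two breaking bonds is stretched to the greater length? C9-H9 at the transition state, 1.70 Å, is shorter than C3-H3, 1.88 Å. Length is one thing and progress another, and for progress I need the definition: bond orders are Wiberg bond orders in the IAO basis, at B3LYP-D3(BJ)/def2-SVP. By that yardstick, at the transition state, C3-H3 and C9-H9 are about equally far along. And for the ring-side bond against the new bond, at the transition state, C9-H9 and H9-H3 are about equally far along.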